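The exam question: how high is the barrier of the step below at each of five levels of theory, and how far does each value lie from that of the level that gave the geometries?

The alkyne `CC(C)OC[C:6]#[CH:4]` ends in C4, a terminal carbon that carries one hydrogen. Its neighbour C6 carries a methylene group, and that methylene is joined through an ether oxygen to an isopropyl group. The partner `C[S:9][OH:3]` has a methyl group on S9, and S9 also holds O3, which carries H3. The step is drawn as `CC(C)OC[C:6]#[CH:4].C[S:9][OH:3]>>CC(C)OC[C:6](=[CH2:4])[S@@:9](C)=[O:3]`. Reading the two sides, C4-H3 forms, C6-S9 forms and O3-H3 breaks, so two new bonds arise and one is lost. The step drawn here, read from left to right, is a syn addition of a sulfenic acid to an alkyne over five centres, giving the vinyl sulfoxide.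

The saddle point and the minima on both sides were optimised at B3LYP-D3(BJ)/def2-SVP, and every other level is a single point on those structures. How high is the saddle point at each level? How far does each value stand from the reference? What reaction energy does each level assign?

Unless something else is named, an energy here is an electronic energy at B3LYP-D3(BJ)/def2-SVP in the gas phase and a barrier is counted from the separated molecules. The reference for this step is a barrier that comes to 2.7 kcal/mol in electronic energy above the separated molecules at B3LYP-D3(BJ)/def2-SVP in the gas phase.

Only the basis set is new in the next single point, which yields a barrier that comes to 3.7 kcal/mol in electronic energy above the separated molecules at B3LYP-D3(BJ)/6-31G(d)//B3LYP-D3(BJ)/def2-SVP in the gas phase. The calculation then gives a barrier that comes to 2.3 kcal/mol in electronic energy above the separated molecules at PBE0-D3(BJ)/def2-TZVP//B3LYP-D3(BJ)/def2-SVP in the gas phase. Another single point assigns the step a barrier that comes to 9.4 kcal/mol in electronic energy above the separated molecules at M06-2X/def2-TZVP//B3LYP-D3(BJ)/def2-SVP in the gas phase. The last level of the series returns a barrier that comes to 12.4 kcal/mol in electronic energy above the separated molecules at ωB97X-D/6-311+G(d,p)//B3LYP-D3(BJ)/def2-SVP in the gas phase.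

Now the reaction energies, in the same order of levels. The level of the geometries assigns the step a -30.2 kcal/mol reaction energy in electronic energy between the separate, relaxed molecules of the two sides at B3LYP-D3(BJ)/def2-SVP in the gas phase. The next single point yields a -34.7 kcal/mol reaction energy in electronic energy between the separate, relaxed molecules of the two sides at B3LYP-D3(BJ)/6-31G(d)//B3LYP-D3(BJ)/def2-SVP in the gas phase. After it comes a -39.8 kcal/mol reaction energy in electronic energy between the separate, relaxed molecules of the two sides at PBE0-D3(BJ)/def2-TZVP//B3LYP-D3(BJ)/def2-SVP in the gas phase. The fourth level returns a -31.2 kcal/mol reaction energy in electronic energy between the separate, relaxed molecules of the two sides at M06-2X/def2-TZVP//B3LYP-D3(BJ)/def2-SVP in the gas phase. The series closes with a -26.5 kcal/mol reaction energy in electronic energy between the separate, relaxed molecules of the two sides at ωB97X-D/6-311+G(d,p)//B3LYP-D3(BJ)/def2-SVP in the gas phase.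

That leaves the shifts of the barrier, taken level by level in the order used above. To begin, with B3LYP-D3(BJ)/def2-SVP as the reference, B3LYP-D3(BJ)/6-31G(d)//B3LYP-D3(BJ)/def2-SVP moves the barrier, counted from the separated molecules, by no more than 1.0 kcal/mol, in electronic energy in the gas phase: the two values count as about the same. Next, with B3LYP-D3(BJ)/def2-SVP as the reference, PBE0-D3(BJ)/def2-TZVP//B3LYP-D3(BJ)/def2-SVP moves the barrier, counted from the separated molecules, by no more than 0.4 kcal/mol, in electronic energy in the gas phase: the two values count as about the same. Third in the series, with B3LYP-D3(BJ)/def2-SVP as the reference, M06-2X/def2-TZVP//B3LYP-D3(BJ)/def2-SVP gives a barrier, counted from the separated molecules, that is 6.7 kcal/mol higher, in electronic energy in the gas phase. Finally, with B3LYP-D3(BJ)/def2-SVP as the reference, ωB97X-D/6-311+G(d,p)//B3LYP-D3(BJ)/def2-SVP gives a barrier, counted from the separated molecules, that is 9.7 kcal/mol higher, in electronic energy in the gas phase.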